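`C[C@H:7]([C:3](CC#N)=[O:6])[Si:2](C)(C)C`

The question: which bonds have to be made and broken among Si2, O6, C3 and C7 in `C[C@H:7]([C:3](CC#N)=[O:6])[Si:2](C)(C)C>>C/[CH:7]=[C:3](/CC#N)[O:6][Si:2](C)(C)C`? The step drawn here, read from left to right, is a 1,3-shift of a silyl group from carbon to oxygen.

The bond to be made is Si2-O6, and the bond to be broken is Si2-C7. Two further bonds change their order: C7-C3 rises to a double bond, and C3-O6 drops to a single bond.

The reactant `C[C@H:7]([C:3](=[O:6])CC#N)[Si:2](C)(C)C` is a ketone. Its carbonyl carbon C3 is double-bonded to the oxygen O6 and carries two carbon substituents: C7 and a cyanomethyl group, a methylene that bears the cyano group. C7 is a stereocentre, drawn with one defined configuration, and its four different substituents are a hydrogen, a methyl group, C3 and Si2. Si2 is the silicon of a trimethylsilyl group, and its fourth bond runs to C7. O6 has no bond to silicon in the reactant. The cyanomethyl group stays on C3 on both sides of the arrow, the three methyl groups stay on Si2, and the methyl group and the hydrogen stay on C7. Neither structure carries a formal charge.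

The product `C/[CH:7]=[C:3](/CC#N)[O:6][Si:2](C)(C)C` is a silyl enol ether. New in it are the double bond C7-C3 and the single bond Si2-O6. O6 now links C3 to the trimethylsilyl group, and C7, bearing only its methyl group and hydrogen beside C3, is no longer a stereocentre. As drawn, the methyl group on C7 and the cyanomethyl group on C3 stand on opposite sides of the double bond.

In this class one molecule passes through the saddle point; level, geometries and harmonic frequencies: B3LYP-D3(BJ)/def2-SVP, gas phase; both barriers count from the reactant at its lowest located minimum. Added here is the change in zero-point energy, the energy that a molecule's vibrations keep even at absolute zero. In electronic energy 39.2 kcal/mol, with zero-point energy 38.2 kcal/mol: this reaction's correction comes to -1.0 kcal/mol. 135 reactions counted for the class: a median correction of -1.0 kcal/mol, four in five between -1.2 kcal/mol and -0.8 kcal/mol. What to try on a further reaction of the class: take off 1.0 kcal/mol, allow a margin of 0.2 kcal/mol; at least four cases in five stayed inside that. 39.2 kcal/mol less 1.0 kcal/mol leaves 38.2 kcal/mol; computed: 38.2 kcal/mol; the gap, 0.0 kcal/mol, lies inside the margin.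

How often such an estimate holds was counted on some computed cases of the class; for further cases it may hold less often.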